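`Clc1ccc([C@@H:4]2[CH:6]=[CH:9][O:1]2)cc1`

A para-chlorophenyl group sits on C4 of the reactant, right next to the ring oxygen O1, in the reaction `Clc1ccc([C@@H:4]2[CH:6]=[CH:9][O:1]2)cc1>>Clc1ccc(/[CH:4]=[CH:6]/[CH:9]=[O:1])cc1`. The step drawn here, read from left to right, is a four-electron ring opening of a 2H-oxete. The reactant holds a four-membered ring of one oxygen and three carbons. Read around that ring, the atoms run O1, C4, C6, C9 and back to O1. C4 is the saturated ring carbon: it bears the aryl group and one hydrogen, and it is the stereocentre of the molecule, drawn with a defined configuration. C6 and C9 share the double bond of the ring, and each of them carries one hydrogen. O1 links C4 to C9, so the oxygen is bonded to one saturated carbon and one doubly bonded carbon. The aryl group is the one substituent on the ring, and its chlorine stands para to the point of attachment, bonded to no reacting atom. Four bonds change in this step. O1-C4 breaks, which opens the ring. O1-C9 rises to a double bond. C6-C4 rises to a double bond. C9-C6 drops to a single bond. No bond forms between atoms that were unbonded in the reactant, and no hydrogen shifts from one atom to another. The product `[O:1]=[CH:9]/[CH:6]=[CH:4]/c1ccc(Cl)cc1` is an open-chain aldehyde: C9 now bears the carbonyl oxygen O1 and its hydrogen, while C4 is a doubly bonded carbon with its aryl group and its hydrogen. The new double bond is drawn trans, and the product has no stereocentre. Electronic energies in the gas phase, barriers from the reactant at its lowest located minimum; both levels on geometries from B3LYP-D3(BJ)/def2-SVP. This step's barrier reads 23.3 kcal/mol at M06-2X/def2-TZVP and 20.8 kcal/mol at ωB97M-V/def2-TZVP, a move by -2.5 kcal/mol. The 206 steps of its class computed alike show -2.7 kcal/mol in the median for that change, eight of ten between -3.1 kcal/mol and -2.3 kcal/mol: this step lies inside that span. A next step of this class computed alike: its barrier at M06-2X/def2-TZVP plus the class's median, give or take 0.4 kcal/mol, is what to expect at ωB97M-V/def2-TZVP: it held in eight of ten or more of these steps. On this step itself 23.3 kcal/mol with the median added gives 20.6 kcal/mol, 0.2 kcal/mol from the 20.8 kcal/mol at ωB97M-V/def2-TZVP: within that allowance.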